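`CC/[CH:4]=[N+:8](/C)[O-:2].CO[C:9]#[C:6]C>>CC[C@H:4]1[N:8](C)[O:2][C:6](C)=[C:9]1OC`

`CC/[CH:4]=[N+:8](/C)[O-:2].C[C:6]#[C:9]C(F)(F)F>>CC[C@@H:4]1[N:8](C)[O:2][C:6](C)=[C:9]1C(F)(F)F`

The pair shown is made of two reactions of a single class: from left to right as drawn, a 1,3-dipolar cycloaddition of a nitrone to an alkyne each time.

The single change between the two reactions is the group on C9: a methoxy group in the methoxy member, a trifluoromethyl group in the trifluoromethyl member. On the left-hand side of each reaction stand two separate molecules. One is the nitrone, the same in both members, with C4 double-bonded to the positively charged N8 and the negatively charged O2 attached to N8. The other is an alkyne, whose triple bond joins C6 to C9. On the right-hand side of each reaction stands one molecule, which contains a ring of five atoms: C4, N8, O2, C6 and C9. Two bonds are new there, C4-C9 and O2-C6. No connection between two atoms is gone. C4-N8 drops to a single bond, and C9-C6 is a double bond on the right-hand side. N8 and O2 carry no formal charge in the ring. The changed group is attached directly to C9 on both sides: to an alkyne carbon on the left-hand side, to a ring carbon on the right-hand side. It thus stands on an atom whose bonds change, one bond away from C6 on both sides and from C4 on the right-hand side.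

What is compared throughout is the electronic reaction energy in the gas phase; reaction energies are ranked with their signs, the more negative being the lower, and not ranked at 1.0 kcal/mol or less apart; the structures of reactants and products were optimised once, at B3LYP-D3(BJ)/def2-SVP, and both levels use them; a reaction energy is, for both members, the difference between the separate, relaxed molecules of the two sides, left-hand side subtracted from right-hand side.

At M06-2X/def2-TZVP the reaction energy of the methoxy member is -50.2 kcal/mol and that of the trifluoromethyl member -53.6 kcal/mol; the trifluoromethyl member's reaction energy is the lower of the two, by 3.4 kcal/mol.

The reaction energies at ωB97M-V/def2-TZVP are -54.3 kcal/mol (the methoxy member) and -56.9 kcal/mol (the trifluoromethyl member): the trifluoromethyl member is lower in reaction energy by 2.6 kcal/mol.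

The trifluoromethyl member's reaction energy less the methoxy member's equals the energy of an exchange on paper, in which the trifluoromethyl member's reaction runs forwards and the methoxy member's backwards.

Putting ωB97M-V/def2-TZVP in place of M06-2X/def2-TZVP shifts the methoxy member's reaction energy by -4.1 kcal/mol and the trifluoromethyl member's by -3.3 kcal/mol; with its sign, the difference is -3.4 kcal/mol before and -2.6 kcal/mol after the change, 0.8 kcal/mol apart.

For this class the count runs over 293 pairs, which draw on 297 reactions: the median sizes are 2.7 kcal/mol for the shift of a reaction energy and 0.3 kcal/mol for the change of a difference; in eight pairs out of ten the change stays at 0.6 kcal/mol or less; a lower member is named at M06-2X/def2-TZVP in 196 pairs; at ωB97M-V/def2-TZVP that member stays lower in 183, gives way in none, and the call is too close in 13; this pair was itself counted.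

Given a further pair from this class, carry the difference at M06-2X/def2-TZVP over unchanged; eight times out of ten the difference at ωB97M-V/def2-TZVP lies within 0.6 kcal/mol of that; in 183 of the 196 ranked pairs the lower member stays the same; one reaction energy alone shifts by 2.7 kcal/mol in the median, at least double the 0.3 kcal/mol of a difference; what is measured is the change of level, not the error of either level.

For this pair the rule is off by 0.8 kcal/mol, a miss outside the 0.6 kcal/mol that covers eight pairs in ten; at M06-2X/def2-TZVP as at ωB97M-V/def2-TZVP, the lower reaction energy belongs to the trifluoromethyl member.

How often such an estimate holds was counted on some computed cases of the class; for further cases it may hold less often.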